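In `O=[C:8]([N:1]=[N+:2]=[N-:9])[CH2:7]Oc1ccccc1` the carbonyl carbon C8 carries three neighbours: its oxygen, the azide nitrogen N1 and the methylene carbon C7. C7 in turn is joined through an oxygen to a phenyl ring. N1 is followed along the azide chain by N2 and the terminal N9. The products are `[N:9]#[N:2]` and `O=[C:8]=[N:1][CH2:7]Oc1ccccc1`. To reach them, N1-N2 breaks, C7-C8 breaks and C7-N1 forms, and the methylene group ends up on nitrogen.

From the structures, the forecaster pictured a single motion in which the methylene carbon would slide from carbon to nitrogen while the nitrogen pair departs. The forecaster reasoned that a lone pair of the oxygen on the migrating carbon should ease the migration. It reasoned that the phenyl ring would take part of this help away. The forecaster argued that the departing nitrogen pair should cost little to expel, since it would leave as a very stable molecule. For the energy balance, the forecaster mistook the breaking bonds for two weak single bonds, though N1-N2 is drawn double and C7-C8 is an ordinary single bond, and reasoned that they would be traded for a triple bond and a strong bond from carbon to nitrogen, so a large release of energy was expected.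

How high is the saddle point? One convention comes beforehand: unless something else is named, an energy here is an electronic energy at ωB97M-V/def2-TZVP on geometries from B3LYP-D3(BJ)/def2-SVP in the gas phase, and a barrier is counted from the reactant at its lowest located minimum. The calculation finds a barrier in electronic energy above the reactant at its lowest located minimum at ωB97M-V/def2-TZVP//B3LYP-D3(BJ)/def2-SVP in the gas phase that comes to 29.6 kcal/mol. On the height of this climb, the blind forecast of 27.0 kcal/mol for the barrier in electronic energy above the reactant at its lowest located minimum at ωB97M-V/def2-TZVP//B3LYP-D3(BJ)/def2-SVP in the gas phase came out 2.6 kcal/mol too low. For the balance between the two sides the computed value is a reaction energy in electronic energy between the separate, relaxed molecules of the two sides at ωB97M-V/def2-TZVP//B3LYP-D3(BJ)/def2-SVP in the gas phase that comes to -57.0 kcal/mol. The blind forecast of -40.0 kcal/mol for the reaction energy in electronic energy between the separate, relaxed molecules of the two sides at ωB97M-V/def2-TZVP//B3LYP-D3(BJ)/def2-SVP in the gas phase came out 17.0 kcal/mol too high.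

The starting point of the count can be moved. Following the path back from the saddle point leads to a barrier in electronic energy above the minimum at the reactant end of the path at ωB97M-V/def2-TZVP//B3LYP-D3(BJ)/def2-SVP in the gas phase that comes to 29.2 kcal/mol.

The level of theory can be exchanged as well: with the saddle point and the minima on both sides kept as optimised at B3LYP-D3(BJ)/def2-SVP, the barrier in electronic energy above the reactant at its lowest located minimum in the gas phase comes to 36.0 kcal/mol at B3LYP-D3(BJ)/def2-SVP, 31.7 kcal/mol at M06-2X/6-311+G(d,p), 35.9 kcal/mol at PBE0-D3(BJ)/def2-TZVP and 29.6 kcal/mol at ωB97M-V/def2-TZVP. Against the level of the geometries, going from B3LYP-D3(BJ)/def2-SVP to M06-2X/6-311+G(d,p)//B3LYP-D3(BJ)/def2-SVP, in electronic energy in the gas phase, lowers the barrier, counted from the reactant at its lowest located minimum, by 4.3 kcal/mol. With the other hybrid functional, going from B3LYP-D3(BJ)/def2-SVP to PBE0-D3(BJ)/def2-TZVP//B3LYP-D3(BJ)/def2-SVP, in electronic energy in the gas phase, moves the barrier, counted from the reactant at its lowest located minimum, by 0.1 kcal/mol, which counts as about the same.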